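`C/[CH:2]=[CH:5]/[CH:3]=[CH:8]\[C:1](c1ncco1)=[C:4]=O`

Read from the drawing, the open chain carries a methyl group on C2 at one terminus and a ketene unit at the other, and the new bond joins the two ends of that chain: `C/[CH:2]=[CH:5]/[CH:3]=[CH:8]\[C:1](c1ncco1)=[C:4]=O>>C[C@H:2]1[CH:5]=[CH:3][CH:8]=[C:1](c2ncco2)[C:4]1=O`. C4 is the central ketene carbon: it holds the oxygen by a double bond and is double-bonded to C1 as well. C1 bears an oxazole ring, attached through the ring carbon that stands between nitrogen and oxygen, and is also bonded to C8. C2 carries the methyl group and one hydrogen, and it is double-bonded to C5. Along the chain, the double bonds C5-C2 and C8-C3 alternate with the single bonds C3-C5 and C1-C8.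

As drawn, from left to right, this step is a six-electron ring closure of a dienylketene to a cyclohexa-2,4-dienone.

The ring of the drawn product holds six atoms: C2, C5, C3, C8, C1 and C4. The methyl group on C2 remains a substituent there, C2 stands between C4 and C5, and C4 holds its oxygen as a ketone carbonyl. The oxazole ring stays on C1. One bond forms, C4-C2, and it closes the ring. The drawing also moves double bonds: C1-C8 and C3-C5 each rises to a double bond, and C4-C1, C8-C3 and C5-C2 each drops to a single bond.

The calculation follows this closure along a single path. For what comes, barriers are counted from the minimum at the reactant end of the path; unless something else is named they are given in electronic energy, in the gas phase, at B3LYP-D3(BJ)/def2-SVP. Bond orders are Wiberg bond orders in the IAO basis. Along the path the bonds change in one stage.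

The bond to look at is C4-C2, between the ketene carbon and the terminus with the methyl group. 24% into the stretch of the path in which the bonds change, the electronic energy at B3LYP-D3(BJ)/def2-SVP in the gas phase stands at 3.7 kcal/mol above the minimum at the reactant end of the path; C4-C2 is 2.43 Å long (bond order 0.13).

Where does the transition state lie? The transition state comes at 43% of the stretch of the path in which the bonds change. How high is the climb to it? The calculation puts it at a barrier of 5.0 kcal/mol in electronic energy above the minimum at the reactant end of the path at B3LYP-D3(BJ)/def2-SVP in the gas phase. Beside that figure stands a barrier of 8.9 kcal/mol in electronic energy above the minimum at the reactant end of the path at ωB97M-V/def2-TZVP//B3LYP-D3(BJ)/def2-SVP in the gas phase.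

How far has the bond change come at that saddle point? Judged by how far the bond change has come at the transition state, 26% (under 40% early, over 60% late), the transition state is early; the per cent of the stretch says where it lies on the way, which is another measure. Where does the new ring bond pass the midpoint of its change? C4-C2 reaches half of its change at 59% of the stretch of the path in which the bonds change.

C4 and C2 are again the atoms to look at. 97% into the stretch of the path in which the bonds change, the electronic energy at B3LYP-D3(BJ)/def2-SVP in the gas phase stands at 17.5 kcal/mol below the minimum at the reactant end of the path; C4-C2 is 1.64 Å long (bond order 0.90). At 97% of that stretch the path is not yet at its end: the energy there lies 9.8 kcal/mol above the minimum at the product end of the path. The step as a whole carries a -27.3 kcal/mol reaction energy in electronic energy between the minima at the two ends of the path at B3LYP-D3(BJ)/def2-SVP in the gas phase.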